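In `C[C@H:3]1[CH:5]=[C:6](C2CC2)[CH2:1][N:4]=[N:8]1`, a methyl group and one hydrogen sit on C3, a stereocentre bonded to N8. A cyclopropyl group sits on C6, one hydrogen sits on C5, and two hydrogens sit on C1, which is bonded to N4. Neither nitrogen carries a substituent beyond its ring neighbours. The step as drawn is `C[C@H:3]1[CH:5]=[C:6](C2CC2)[CH2:1][N:4]=[N:8]1>>C/[CH:3]=[CH:5]/[C:6](C1CC1)=[CH2:1].[N:4]#[N:8]`. The step drawn here, read from left to right, is a retro-Diels-Alder loss of dinitrogen from a 3,6-dihydropyridazine to a diene.

What does the ring hold? It has six atoms, in the order C3, C5, C6, C1, N4, N8. Two of its bonds are drawn double, C5-C6 between carbons and N4-N8 between the nitrogens. The other four, C3-C5, C6-C1, C1-N4 and C3-N8, are drawn single.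

Which bonds break? Two do: C3-N8 and C1-N4, the two single bonds that tie the nitrogen pair to carbon. With both gone, the ring is open and N4 and N8 stand apart from the carbon chain as one molecule. No new bond joins atoms that were unconnected in the reactant.

What becomes of the bonds that remain? C5-C6 drops to a single bond. C3-C5 rises to a double bond. C6-C1 rises to a double bond. N4-N8 rises to a triple bond.

What is new in the products? One is dinitrogen, `N#N`. The other, `[CH2:1]=[C:6](/[CH:5]=[CH:3]/C)C1CC1`, is an open-chain diene with a methylene end at C1 and a trans double bond at C3, whose stereocentre is gone. The three-membered ring of the cyclopropyl group stands unchanged on C6.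

Electronic energies in the gas phase, barriers from the reactant at its lowest located minimum; both levels on geometries from B3LYP-D3(BJ)/def2-SVP. Between B3LYP-D3(BJ)/def2-SVP and ωB97M-V/def2-TZVP this step's barrier moves by +3.4 kcal/mol: from 9.7 kcal/mol to 13.1 kcal/mol. Among the 326 steps of its class computed alike the median move is +3.3 kcal/mol; between +2.5 kcal/mol and +4.4 kcal/mol lie eight of ten: this step lies inside that span. The barrier at B3LYP-D3(BJ)/def2-SVP with the class's median added came within 1.1 kcal/mol of the barrier at ωB97M-V/def2-TZVP in eight of ten or more of these steps: allow for as much on a next step of the class. For this step too the sum came within the allowance: 13.0 kcal/mol, 0.1 kcal/mol from its barrier at ωB97M-V/def2-TZVP.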